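Bonds to track in `CC(C)(C)C(=O)[C@H]1C[C@H:2]2[CH:3]=[N:9][C@@H:7]1[N:4]=[N:8]2>>CC(C)(C)C(=O)[C@H]1C[CH:2]=[CH:3][N:9]=[CH:7]1.[N:8]#[N:4]`: C2-N8 and N4-C7 break, and no atoms that start apart end up joined. The step drawn here, read from left to right, is a retro-Diels-Alder loss of dinitrogen from the bicyclic adduct of an azine and an alkene. The reactant `CC(C)(C)C(=O)[C@H]1C[C@H:2]2[CH:3]=[N:9][C@@H:7]1[N:4]=[N:8]2` has three two-atom bridges between the bridgehead carbons C2 and C7, and each bridgehead carries one hydrogen. One bridge is N8-N4, drawn as a nitrogen-nitrogen double bond, with N8 on C2 and N4 on C7. The second is C3 and N9, joined by a drawn carbon-nitrogen double bond, with C3 on C2 and N9 on C7. The third is a methylene on C2 and a ring carbon on C7; that ring carbon carries one hydrogen and the tert-butyl ketone group. On the product side stand `[N:8]#[N:4]`, where N8-N4 is now a triple bond, and `CC(C)(C)C(=O)[C@@H]1[CH:7]=[N:9][CH:3]=[CH:2]C1`, a six-membered ring with one nitrogen. New in that ring: C2-C3 rises to a double bond, C7-N9 rises to a double bond, and N9-C3 drops to a single bond. C2, C3 and C7 each bear one hydrogen there, and N9 bears none. Barriers from the reactant at its lowest located minimum, in electronic energy, in the gas phase, on geometries optimised at B3LYP-D3(BJ)/def2-SVP. +1.4 kcal/mol: by so much this step's barrier moves from M06-2X/def2-TZVP, 10.2 kcal/mol, to ωB97M-V/def2-TZVP, 11.6 kcal/mol. Eight of ten of the 376 steps of its class computed alike show a move between +1.2 kcal/mol and +1.5 kcal/mol, with a median of +1.3 kcal/mol: this step lies inside that span. For a next step of this class computed alike, add the class's median to its barrier at M06-2X/def2-TZVP and allow 0.2 kcal/mol either way for the barrier at ωB97M-V/def2-TZVP: of the steps counted, eight of ten or more bear that out. Two distances for this step: 1.4 kcal/mol between its barriers at M06-2X/def2-TZVP and at ωB97M-V/def2-TZVP as they stand, 0.1 kcal/mol once the median is added (11.5 kcal/mol): the latter is within the allowance. This step belongs to the 376 steps counted.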